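`C[C:8]#[CH:9].C1CCC([S:6][OH:3])C1>>C/[CH:8]=[CH:9]/[S@:6](C1CCCC1)=[O:3]`

`C[C:8]#[CH:9].COC(=O)C[S:6][OH:3]>>COC(=O)C[S@:6](/[CH:9]=[CH:8]/C)=[O:3]`

Read from left to right, both reactions drawn here are of one class: each is a syn addition of a sulfenic acid to an alkyne over five centres, giving the vinyl sulfoxide.

What stays the same in both reactions is the alkyne, propyne: C9 is its terminal carbon, carrying one hydrogen, and C8 is the internal carbon, carrying the methyl group. The partner in each case is a sulfenic acid, with sulfur S6 joined to O3 and O3 carrying the hydrogen H3. The cyclopentyl member and the (methoxycarbonyl)methyl member make and break the same bonds. Two bonds form, C8-H3 and C9-S6, and O3-H3 breaks. The triple bond C8-C9 becomes a double bond, and so does the single bond O3-S6. The one thing changed is the group on S6. In the cyclopentyl member it is a five-membered carbon ring, joined to S6 through one ring carbon. In the (methoxycarbonyl)methyl member it is a methylene carbon carrying a methyl ester, with the ester carbonyl carbon one atom away from S6. S6 gains the bond to C9, and the changed group sits directly on that reacting atom. Each product is a vinyl sulfoxide: S6 carries O3, the changed group and a propenyl chain through C9, drawn with the methyl group on C8 trans to S6.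

The barriers are given in electronic energy, all of them at B3LYP-D3(BJ)/def2-SVP; both members' barriers are counted from the separated molecules; the energies in both media rest on the geometries optimised in the gas phase; which barrier is the lower is said only for gaps over 1.0 kcal/mol.

In the gas phase one finds a barrier of 11.1 kcal/mol for the cyclopentyl member and of 13.7 kcal/mol for the (methoxycarbonyl)methyl member; between the two lies a gap of 2.6 kcal/mol, the cyclopentyl member being the lower.

The barriers in a conductor-like polarizable continuum model of toluene are 13.0 kcal/mol for the cyclopentyl member and 14.7 kcal/mol for the (methoxycarbonyl)methyl member: the cyclopentyl member has the lower barrier, by 1.7 kcal/mol.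

From the gas phase to the conductor-like model of toluene the cyclopentyl member's barrier moves by +1.9 kcal/mol and the (methoxycarbonyl)methyl member's by +1.0 kcal/mol; taken as the (methoxycarbonyl)methyl member's barrier less the cyclopentyl member's, the gap is +2.6 kcal/mol in the gas phase and +1.7 kcal/mol in the conductor-like model of toluene, a move of 0.9 kcal/mol.

Taking the counted pairs of the class together, 212 pairs of 169 reactions, the sizes of the moves have these medians: 1.7 kcal/mol for a barrier, 0.2 kcal/mol for a gap; for eight of ten gaps the move is 0.4 kcal/mol or less; counted over the 99 pairs whose gap is called in the gas phase: the same order in the conductor-like model of toluene in 94, the other order in none, too close to call in 5; this pair is one of those counted.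

Turning to a further pair of the class, the estimate of the gap in the conductor-like model of toluene is the gap in the gas phase, to within 0.4 kcal/mol in eight cases of ten; the barriers themselves move at least twice as far: 1.7 kcal/mol in the median against 0.2 kcal/mol; the 0.4 kcal/mol comes from the spread of the gaps' moves and says nothing of the error of the continuum model.

Here the gap moves by 0.9 kcal/mol, which is beyond the allowance of 0.4 kcal/mol; the pair's order holds: the cyclopentyl member has the lower barrier in the gas phase and in the conductor-like model of toluene.

How often such an estimate holds was counted on some computed cases of the class; for further cases it may hold less often.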